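I read the drawing first. The azide is `N#CC[N:2]=[N+:6]=[N-:3]`. It brings three nitrogens in a row. N2 carries a cyanomethyl group, N6 stands in the middle of the chain, and N3 at the end carries nothing. The cyano group stands one carbon away from N2. The alkene is `C/[CH:1]=[CH:9]\C1CCCC1`. C1 carries a methyl group, C9 carries a cyclopentyl ring, and the two groups stand cis across the double bond. Each alkene carbon also keeps one hydrogen.

So there are two ends on the azide and two ends on the alkene. That gives two ways of joining them. I write both down and keep the labels fixed: C1 is always the methyl carbon, C9 always the cyclopentyl carbon.

Path 2 is `N#CC[N:2]=[N+:6]=[N-:3].C/[CH:1]=[CH:9]\C1CCCC1>>C[C@H:1]1[N:3]=[N:6][N:2](CC#N)[C@H:9]1C1CCCC1`. Here N2-C9 and N3-C1 form. Path 1 is `N#CC[N:2]=[N+:6]=[N-:3].C/[CH:1]=[CH:9]\C1CCCC1>>C[C@H:1]1[N:2](CC#N)[N:6]=[N:3][C@H:9]1C1CCCC1`. Here N2-C1 and N3-C9 form. Either way two bonds form and a ring of five atoms closes. Nothing leaves: every atom of the two molecules stays in the product. In both drawn products C1-C9 drops to a single bond, and N2-N6 drops to a single bond. The cyano group and the cyclopentyl ring are untouched.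

The same atoms are in play, so what differs is who ends up next to whom. In the ring of path 2, N2 with its cyanomethyl group sits next to C9, the carbon with the cyclopentyl ring. In the ring of path 1, N2 sits next to C1, the carbon with the methyl group, and C9 sits next to the bare N3.

There is a forecast from the structures alone, and I take it up here. The forecaster reasoned that the two alkyl groups would steer the ring closure mainly through their size. The forecaster argued that path 2 would bring the cyanomethyl group and the cyclopentyl group side by side. It thought that this closeness should raise the barrier of path 2. It reasoned that path 1 would keep the two groups on opposite corners of the ring. The forecaster expected that path 1 would have the lower barrier.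

What follows is electronic energy at ωB97M-V/def2-TZVP on geometries from B3LYP-D3(BJ)/def2-SVP in the gas phase, with each barrier counted from the separated molecules, wherever nothing else is named. The blind forecast that path 1 would have the lower barrier does not hold: the barrier in electronic energy above the separated molecules at ωB97M-V/def2-TZVP//B3LYP-D3(BJ)/def2-SVP in the gas phase on path 2, 17.6 kcal/mol, and that on path 1, 18.1 kcal/mol, are about the same.

Next I follow each path to its transition state. On both paths the reacting atoms form a ring of five atoms there. I want distances, and then how far each new bond has come. The bond orders are of Wiberg's kind, in the IAO basis, at B3LYP-D3(BJ)/def2-SVP.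

I take path 2 now. Its saddle point has 2.26 Å for N2-C9 and 2.08 Å for N3-C1 at the transition state of path 2. N2-C9 has covered 29% of the way to its product bond order, and N3-C1 has covered 39% of the way to its product bond order.

Then I turn to path 1 and ask the same two questions. The optimised structure there shows 2.22 Å for N2-C1 and 2.14 Å for N3-C9 at the transition state of path 1. N2-C1 has covered 30% of the way to its product bond order, and N3-C9 has covered 36% of the way to its product bond order.

I have both structures in front of me. Now I set the two barriers next to each other. The barrier in electronic energy above the separated molecules at ωB97M-V/def2-TZVP//B3LYP-D3(BJ)/def2-SVP in the gas phase of path 1 and that of path 2 lie 0.5 kcal/mol apart, which counts as about the same. Path 2 and path 1 lie too close to name a winner.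

What sets the two transition states apart? I go through it one question at a time. Which of the two forming distances is the shorter on each path? N3-C1 at the transition state of path 2, 2.08 Å, is shorter than N2-C9, 2.26 Å. N2-C1 at the transition state of path 1, 2.22 Å, is longer than N3-C9, 2.14 Å.

Where does each saddle point sit along its path? The transition state is early in both paths.

Now the products. Path 2 comes to a reaction energy of -36.3 kcal/mol in electronic energy between the separate, relaxed molecules of the two sides at ωB97M-V/def2-TZVP//B3LYP-D3(BJ)/def2-SVP in the gas phase on path 2. Path 1 comes to a reaction energy of -35.3 kcal/mol in electronic energy between the separate, relaxed molecules of the two sides at ωB97M-V/def2-TZVP//B3LYP-D3(BJ)/def2-SVP in the gas phase on path 1.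

One comparison is left, with the method that built the geometries. The barrier in electronic energy above the separated molecules at B3LYP-D3(BJ)/def2-SVP in the gas phase on path 2, 11.1 kcal/mol, and that on path 1, 11.5 kcal/mol, are about the same.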